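`Cl[C:2](CCC/[CH:8]=[CH:3]/[CH:9]=[CH2:1])=[CH2:6]`

A: Start with what sits on the reacting atoms. C2 carries a chlorine and a chain of three methylene groups, and it is doubly bonded to C6, a methylene end. That chain ends at C8, which is doubly bonded to C3. C3 is joined to C9, and C9 is doubly bonded to C1, another methylene end.

B: Draw the change.

A: `Cl[C:2](CCC/[CH:8]=[CH:3]/[CH:9]=[CH2:1])=[CH2:6]>>Cl[C@@:2]12CCC[C@@H:8]1[CH:3]=[CH:9][CH2:1][CH2:6]2`

B: Which bonds does the drawing ask for?

A: Two bonds form, C1-C6 and C8-C2. C9-C3 rises to a double bond, while C1-C9, C3-C8 and C6-C2 each drop to a single bond.

B: The step drawn here, read from left to right, is an intramolecular Diels-Alder reaction.

A: From the structures alone, both new bonds would be expected to arise in a single event through one cyclic array. The forecaster concluded that the path should run in one stage.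

B: And the height of the barrier?

A: The forecaster judged that chlorine would activate the alkene only modestly, so the barrier should resemble that of an ordinary alkene partner. It thought the tether would lower that barrier a little.

B: Which new bond should move sooner?

A: The forecaster expected the tether to push C8-C2 forward. It reasoned that C2 would become a quaternary carbon bearing chlorine, so bond formation there should lag. It concluded that C1-C6 should change before C8-C2.

B: And the place of the saddle point?

A: The forecaster reasoned that the alkene was not strongly polarized, so the transition state should lie midway between the two ends.

B: Which setting applies to the energies and bond orders from here on?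

A: The setting, unless another is named: electronic energy, B3LYP-D3(BJ)/def2-SVP, the gas phase, with a barrier measured from the minimum at the reactant end of the path. Bond orders are Wiberg bond orders in the IAO basis.

B: Where do C1-C6 and C8-C2 stand at the start of the stretch?

A: Once 1% of the stretch of the path in which the bonds change lies behind, the electronic energy at B3LYP-D3(BJ)/def2-SVP in the gas phase has come to 8.2 kcal/mol above the minimum at the reactant end of the path; C1-C6 measures 2.63 Å (bond order 0.07), C8-C2 measures 2.73 Å (0.04).

B: Where does the transition state lie?

A: The transition state is reached at 42% of the stretch of the path in which the bonds change. The blind forecast that the transition state would be central does not hold: judged by how far the bond changes have come at the transition state, 36% on average (under 40% early, over 60% late), the transition state is early; the per cent of the stretch says where it lies on the way, which is another measure.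

B: How high is the climb?

A: The calculation gives a barrier of 23.9 kcal/mol at ωB97M-V/def2-TZVP//B3LYP-D3(BJ)/def2-SVP in the gas phase, in electronic energy, above the minimum at the reactant end of the path. Next to it stands a barrier of 19.0 kcal/mol at B3LYP-D3(BJ)/def2-SVP in the gas phase, in electronic energy, above the minimum at the reactant end of the path. The blind forecast of 23.0 kcal/mol for the barrier in electronic energy above the minimum at the reactant end of the path at B3LYP-D3(BJ)/def2-SVP in the gas phase was 4.0 kcal/mol too high.

B: Do C1-C6 and C8-C2 change together or one after the other?

A: C1-C6 is half changed at 46% of the stretch of the path in which the bonds change, and C8-C2 is half changed at 56% of that stretch. The blind forecast that C1-C6 would change before C8-C2 along the path has the numbers leaning its way: they put C1-C6 ahead, though not by enough on every measure for a firm call.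

B: And the number of stages?

A: The forecast that the path would run in one stage holds: the path runs in one stage.

B: Where do C1-C6 and C8-C2 stand further on?

A: Once 73% of the stretch of the path in which the bonds change lies behind, the electronic energy at B3LYP-D3(BJ)/def2-SVP in the gas phase has come to 0.2 kcal/mol above the minimum at the reactant end of the path; C1-C6 measures 1.75 Å (bond order 0.88), C8-C2 measures 2.09 Å (0.70). From the point at 73% of that stretch the energy has 37.9 kcal/mol yet to fall to the minimum at the product end of the path. The step has a reaction energy of -37.7 kcal/mol at B3LYP-D3(BJ)/def2-SVP in the gas phase, in electronic energy, between the minima at the two ends of the path.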